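Bonds to make in `Fc1cccc([C:1]([CH:7]=[C:2]=[O:10])=[O:9])c1.C[C:8]#[CH:5]>>C[c:8]1[o:9][c:1](-c2cccc(F)c2)[cH:7][c:2](=[O:10])[cH:5]1`: O9-C8 and C2-C5. As drawn, from left to right, this step is a [4+2] cycloaddition of an alpha-oxoketene with an alkyne to a 4H-pyran-4-one.

Left side, two molecules. In the ketene partner `[O:10]=[C:2]=[CH:7][C:1](=[O:9])c1cccc(F)c1`, C7-C2 is the carbon-carbon double bond of the ketene unit, with O10 as the ketene oxygen on C2. C7 carries one hydrogen. C1 is the ketone carbon, O9 is its oxygen, and a meta-fluorophenyl group stands on C1. The alkyne partner `[CH:5]#[C:8]C` is propyne: C8 and C5 are its triple-bonded carbons, with the methyl group on C8 and the terminal hydrogen on C5.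

Right side, one molecule: `C[c:8]1[cH:5][c:2](=[O:10])[cH:7][c:1](-c2cccc(F)c2)[o:9]1`, a six-membered ring with one oxygen in it. Going round that ring from the oxygen gives O9, C1, C7, C2, C5, C8, and back to O9. The ketone oxygen O9 is now the ring oxygen, and the ketene carbon C2 is now the ring's carbonyl carbon, with O10 as its oxygen.

Note the direction of the alkyne: C5, the carbon with the hydrogen, is the one that bonds to C2, and C8, the carbon with the methyl group, is the one that bonds to O9.

Nothing drawn breaks outright; the rest is changes of bond order. O9-C1 drops to a single bond. C7-C2 drops to a single bond as well. C1-C7 rises to a double bond. C8-C5 is a triple bond on the left and a double bond on the right.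

A reaction energy here is the product side's energy less the reactant side's, taken between the separate, relaxed molecules of the two sides; energies, geometries and harmonic frequencies alike come from B3LYP-D3(BJ)/def2-SVP, gas phase; in this class two molecules become one; 298.15 K, every species an ideal gas at 1 atm. This step has an electronic reaction energy of -63.8 kcal/mol; in free energy it stands at -46.1 kcal/mol: a correction of +17.7 kcal/mol. +13.7 kcal/mol is the entropy term by itself: two freely moving molecules have become one, which trades translation and rotation for vibration; the remaining +4.0 kcal/mol of the correction comes from zero-point energy and thermal enthalpy. For the 22,021 computed steps of whatever class in which two molecules become one, the largest with 28 non-hydrogen atoms, the correction has a median of +18.1 kcal/mol, and four in five lie between +16.1 kcal/mol and +19.7 kcal/mol; for a similar step of a class not counted here: add 18.1 kcal/mol to its electronic reaction energy; margin 2.0 kcal/mol. That count is mostly of cycloadditions, though, and a whole class of any kind can lie outside its margin, often at about 15 kcal/mol. +18.8 kcal/mol is the median correction of 277 counted steps of this one class; four in five of them lie from +17.5 kcal/mol to +20.1 kcal/mol; this step lies inside that range. To estimate the reaction energy in free energy of a further step of this class, add 18.8 kcal/mol to its electronic reaction energy and allow 1.3 kcal/mol, as far as that range reaches from the median; a margin here is on the correction alone, not on the reaction energy's own accuracy. Worked on this step, the rule by the count of molecules gives -45.7 kcal/mol; computed: -46.1 kcal/mol; 0.4 kcal/mol apart, inside the count's margin of 2.0 kcal/mol. Worked with the class's median, -63.8 kcal/mol plus 18.8 kcal/mol comes to -45.0 kcal/mol, 1.1 kcal/mol from the computed -46.1 kcal/mol, inside the class's margin of 1.3 kcal/mol; here the coarser rule comes nearer.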